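As drawn in `N#CC[N:2]=[N+:3]=[N-:4].FC(F)(F)OC[C:7]#[CH:8]>>N#CC[n:2]1[n:3][n:4][c:7](COC(F)(F)F)[cH:8]1`, N2 carries a cyanomethyl group, C7 carries a methylene bearing a trifluoromethoxy group, and C8 carries a hydrogen. N3 stands between N2 and N4 in the azide chain. C8 is thus the unsubstituted end of the alkyne, and C7 the substituted end. The step drawn here, read from left to right, is a 1,3-dipolar cycloaddition of an azide to an alkyne. Partner A is `N#CC[N:2]=[N+:3]=[N-:4]`, which bears N2, N3 and N4, and partner B is `[CH:8]#[C:7]COC(F)(F)F`, which bears C7 and C8. Two bonds form, N2-C8 and N4-C7. The product `N#CCn1cc(COC(F)(F)F)nn1` holds a five-membered ring.

The forecaster reasoned that the cyanomethyl group would make the azide a somewhat better electrophilic partner, and that the group on C7 would leave partner B close to a plain terminal alkyne. Neither partner should be strongly activated, and the barrier should reflect that. The forecaster expected both bonds to form in one transition state but unevenly. The forecaster reasoned that the terminal carbon C8 would carry the larger coefficient of the filled orbital of the alkyne, and mistook N2 for the electrophilic end of the azide, which is in fact the terminal nitrogen N4. On the forecaster's reasoning, N2-C8 should be shorter and further developed at the transition state, and N4-C7 should lag behind it.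

The optimised saddle point shows lengths of 2.19 Å for N2-C8 and 2.22 Å for N4-C7 at the transition state. For the bond at the terminal carbon, the forecast of 2.14 Å for N2-C8 was 0.05 Å too short, which counts as a hit. The forecast of 2.27 Å for N4-C7 was 0.05 Å too long, which counts as a hit. Charges are IAO charges and bond orders are Wiberg bond orders in the IAO basis, at B3LYP-D3(BJ)/def2-SVP. How far has each bond come? The saddle point has N2-C8 with a bond order of 0.28 at the transition state and N4-C7 with a bond order of 0.27. N2-C8 has made 22% of its change in bond order, and N4-C7 has made 20% of its change in bond order. The structure has a synchronicity of 0.97 at the transition state. The saddle point is early, and the path has a single stage. Along the path N2-C8 and N4-C7 change together. On the balance between the two new bonds, the blind forecast that N2-C8 would be further along than N4-C7 at the transition state does not hold: at the transition state, N2-C8 and N4-C7 are about equally far along.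

Which partner gives electrons? The frontier orbitals come next, as a first look at the flow of electrons between the partners. The gap from the HOMO of partner A to the LUMO of partner B at B3LYP-D3(BJ)/def2-SVP, 7.9 eV, is larger than the gap from the HOMO of partner B to the LUMO of partner A at B3LYP-D3(BJ)/def2-SVP, 6.4 eV. The saddle point itself has a net charge of -0.01 e on partner A at the transition state, set against a net charge of 0.01 e on partner B at the transition state.

The drawn structures give no energy, so the calculation has to supply it. Throughout, what follows is free energy (harmonic, 1 M) at ωB97M-V/def2-TZVP on geometries from B3LYP-D3(BJ)/def2-SVP in the gas phase, with each barrier counted from the complex of the two partners, wherever nothing else is named. What does it cost to bend each partner into shape? The electronic distortion energy of partner A at B3LYP-D3(BJ)/def2-SVP in the gas phase, 17.1 kcal/mol, is larger than that of partner B, 6.9 kcal/mol. Contact between them gives an electronic interaction energy of -12.5 kcal/mol between the two distorted partners at the transition state at B3LYP-D3(BJ)/def2-SVP in the gas phase.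

How high is the barrier itself? The calculation gives a 24.7 kcal/mol barrier in free energy (harmonic, 1 M) above the complex of the two partners at ωB97M-V/def2-TZVP//B3LYP-D3(BJ)/def2-SVP in the gas phase. The blind forecast of 27.0 kcal/mol for the barrier in free energy (harmonic, 1 M) above the complex of the two partners at ωB97M-V/def2-TZVP//B3LYP-D3(BJ)/def2-SVP in the gas phase was 2.3 kcal/mol too high. The step closes with a reaction energy that comes to -62.7 kcal/mol in free energy (harmonic, 1 M) between the minima at the two ends of the path at ωB97M-V/def2-TZVP//B3LYP-D3(BJ)/def2-SVP in the gas phase.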